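`COC(=O)O[C:2](/[CH:8]=[CH:6]/CCC[CH:4]=[CH2:9])=[CH2:1]`

C6-C4 and C1-C9 are the two bonds to be made in `COC(=O)O[C:2](/[CH:8]=[CH:6]/CCC[CH:4]=[CH2:9])=[CH2:1]>>COC(=O)O[C:2]1=[CH:8][C@H:6]2CCC[C@@H:4]2[CH2:9][CH2:1]1`. The step drawn here, read from left to right, is an intramolecular Diels-Alder reaction. C2-C1, C6-C8 and C4-C9 each drop to a single bond, and C8-C2 rises to a double bond, while no sigma bond breaks. The reactant is an open chain with two unsaturated parts. One is a diene of four carbons, C1, C2, C8 and C6, in which C1 is a methylene end and the double bond C6-C8 is drawn E. C2 carries the methyl carbonate group through oxygen, and C8 and C6 each carry one hydrogen. The other part is a terminal alkene, C4-C9, with C9 a methylene end and C4 bearing one hydrogen. A tether of three methylene groups links C6 to C4. The product is bicyclic: a six-membered ring fused to a five-membered ring, and the tether's three methylene groups belong to the five-membered ring. C6 and C4 are the ring-fusion carbons, each with one hydrogen and each a stereocentre as drawn. C1 and C9 stand as adjacent methylene groups between C2 and C4. The comparison is of electronic energies in the gas phase; reaction energies are differences between the reactant and the product, each at its lowest located minimum; one set of geometries, optimised at B3LYP-D3(BJ)/def2-SVP, serves both levels. At B3LYP-D3(BJ)/def2-SVP this step's reaction energy is -33.9 kcal/mol; at ωB97M-V/def2-TZVP it is -37.8 kcal/mol: a shift of -3.9 kcal/mol. Over 360 counted steps of this class, the shift has its median at -3.7 kcal/mol; -4.9 kcal/mol to -2.0 kcal/mol holds eight of ten; this step, one of those counted, lies inside that span. As to a further step of the class, take 3.7 kcal/mol off its reaction energy at B3LYP-D3(BJ)/def2-SVP to estimate the one at ωB97M-V/def2-TZVP, usually to within 1.7 kcal/mol (how far that span reaches from its median); it is the shift's spread that the margin measures: how near either level comes to the true value is another matter. For this step the rule yields -33.9 kcal/mol less 3.7 kcal/mol, that is -37.6 kcal/mol; the calculation at ωB97M-V/def2-TZVP has -37.8 kcal/mol, 0.2 kcal/mol away, inside the margin.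

How often such an estimate holds was counted on some computed cases of the class; for further cases it may hold less often.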